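Which bonds have to be made and broken in `C[CH:4]=[N+:8]=[N-:1].CC[C:3]#[C:7]C(=O)OC>>CC[C:3]1=[C:7](C(=O)OC)[C@@H:4](C)[N:8]=[N:1]1`?

As drawn, from left to right, this step is a 1,3-dipolar cycloaddition of a diazo compound to an alkyne.

Two bonds form: C4-C7 and N1-C3. No atom leaves its partner. What is gone on the product side is one bond out of each of two multiple bonds: C4-N8 drops to a single bond, and C7-C3, drawn triple on the left, drops to a double bond.

What are the two molecules on the left? In the diazo compound, C4 carries a methyl group and one hydrogen. N8, in the middle of the chain, bears a formal positive charge, and N1, at its end, bears a formal negative charge. In the alkyne, C3 carries an ethyl group and C7 carries a methyl ester group. The ester group therefore stands on the carbon that takes C4, and the ethyl group on the carbon that takes N1.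

What stands on the right? One molecule, whose ring of five atoms runs C3, C7, C4, N8, N1. The ring holds a carbon-carbon double bond and a nitrogen-nitrogen double bond, and the drawing shows no formal charges. C4 now holds a hydrogen, the methyl group, C7 and N8, and it is drawn with one defined configuration.

Reaction energies are differences between the separate, relaxed molecules of the two sides; electronic energies in the gas phase are used throughout; the geometries come from B3LYP-D3(BJ)/def2-SVP and stay the same at both levels. From M06-2X/def2-TZVP to ωB97M-V/def2-TZVP this step's reaction energy goes from -58.7 kcal/mol to -64.0 kcal/mol: the reaction energy shifts by -5.3 kcal/mol. Within the class, over 479 counted steps, shifts run from -6.2 kcal/mol to -4.4 kcal/mol in eight cases of ten, with a median of -5.3 kcal/mol; this step, one of those counted, lies inside that span. On a further step of the class, the estimate of the reaction energy at ωB97M-V/def2-TZVP is the value at M06-2X/def2-TZVP less 5.3 kcal/mol, with a margin of 0.9 kcal/mol (how far the span above reaches from its median); such a margin covers the move from one level to the other and says nothing of the error left at the second. Worked on this step, -58.7 kcal/mol less 5.3 kcal/mol makes -64.0 kcal/mol: the value at ωB97M-V/def2-TZVP, to the tenth.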